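The forecaster's first thought on seeing the two structures was that they should be a poor match. The step in question is `C[C:3](=[O:2])[CH:8]=[C:6]=[O:5].FC(F)(F)[C:4]#[C:1]C(F)(F)F>>C[c:3]1[o:2][c:4](C(F)(F)F)[c:1](C(F)(F)F)[c:6](=[O:5])[cH:8]1`. The step drawn here, read from left to right, is a [4+2] cycloaddition of an alpha-oxoketene with an alkyne to a 4H-pyran-4-one. Partner A is `C[C:3](=[O:2])[CH:8]=[C:6]=[O:5]`, which bears O2, C3, O5, C6 and C8, and partner B is `FC(F)(F)[C:4]#[C:1]C(F)(F)F`, which bears C1 and C4. On the left of the drawing stand two open molecules, and on the right stands a single six-membered ring. Partner A carries a methyl group on its carbonyl carbon, and partner B carries a trifluoromethyl group at each end of its triple bond. Two bonds must form: O2-C4 forms and C6-C1 forms.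

The forecaster reasoned that partner A should act as an electron-poor four-atom unit running from O2 through C3 and C8 to C6. It thought that C6 should be a strong electrophile in search of an electron-rich partner. It argued that the two trifluoromethyl groups should drain electron density from C1 and C4. The forecaster reasoned that this mismatch should raise the barrier. The forecaster reasoned that the lost translational and rotational freedom should add a further cost in free energy. The forecaster inferred its figure for the barrier from these two costs.

For the geometry, the forecaster assumed that bond formation should lead at C6-C1. It reasoned that C6 should accept electron density most readily. It argued that positive character developing at C4 should be stabilised by the approaching O2. O2-C4 would then lag, and the forecaster expected it to stay the longer contact of the two. The forecaster judged that the advanced C6-C1 contact should make the transition state central.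

The calculated path comes next. The path has a single stage. The optimised saddle point places O2-C4 measuring 2.00 Å at the transition state, and the forecast of 2.60 Å for O2-C4 is 0.60 Å longer than the calculated value. At the other new contact the structure has C6-C1 measuring 2.33 Å. The forecast of 2.05 Å for C6-C1 is 0.28 Å shorter than the calculated value. The finished ring has O2-C4 measuring 1.35 Å at the product end of the path and C6-C1 measuring 1.50 Å.

How far have the bonds come at the saddle point? Here charges are IAO charges and bond orders are Wiberg bond orders in the IAO basis, at B3LYP-D3(BJ)/def2-SVP. The two new contacts show an O2-C4 bond order of 0.28 at the transition state and a C6-C1 bond order of 0.19. O2-C4 stands at 26% of its change in bond order, and C6-C1 stands at 18% of its change in bond order. The forecast that C6-C1 would lead does not hold: O2-C4 is further along and is the shorter contact. On average the two forming bonds stand at 22% of their change in bond order. The blind forecast that the transition state would be central does not hold: the transition state is early.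

The remaining framework can be read in the same way. Within the chain of partner A the structure has a C3-C8 bond order of 1.23 at the transition state, an O2-C3 bond order of 1.56 and a C8-C6 bond order of 1.45. The ketene end carries a C6-O5 bond order of 2.08, and the alkyne unit carries a C4-C1 bond order of 2.44.

Charge is the next question. Partner A has given up 0.09 e of charge at the transition state, and partner B has taken up 0.09 e of charge at the transition state. The oxygen that forms the new ring bond goes from -0.45 e on O2 at the reactant end of the path to -0.40 e on O2 at the transition state. On partner B the path runs from -0.05 e on C1 at the reactant end of the path to -0.18 e on C1 at the transition state.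

Energies now enter, and barriers are counted from the separated molecules; unless something else is named they are given in free energy (low modes after Grimme, 1 atm), in the gas phase, at M06-2X/def2-TZVP//B3LYP-D3(BJ)/def2-SVP. The frontier orbitals of the separate partners come first. Partner A has the HOMO of partner A at -7.1 eV at B3LYP-D3(BJ)/def2-SVP and the LUMO of partner A at -1.7 eV at B3LYP-D3(BJ)/def2-SVP. Partner B has the HOMO of partner B at -9.6 eV at B3LYP-D3(BJ)/def2-SVP and the LUMO of partner B at -1.3 eV at B3LYP-D3(BJ)/def2-SVP. The gap from the HOMO of partner B to the LUMO of partner A at B3LYP-D3(BJ)/def2-SVP, 7.9 eV, is larger than the gap from the HOMO of partner A to the LUMO of partner B at B3LYP-D3(BJ)/def2-SVP, 5.8 eV.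

What does it cost to bring the partners into the shape of the saddle point? The electronic distortion energy of partner A at B3LYP-D3(BJ)/def2-SVP in the gas phase, 9.4 kcal/mol, is smaller than that of partner B, 14.6 kcal/mol. Between the two, the calculation finds an electronic interaction energy of -11.8 kcal/mol between the two distorted partners at the transition state at B3LYP-D3(BJ)/def2-SVP in the gas phase. The step as a whole carries a reaction energy of -38.4 kcal/mol in free energy (low modes after Grimme, 1 atm) between the separate, relaxed molecules of the two sides at M06-2X/def2-TZVP//B3LYP-D3(BJ)/def2-SVP in the gas phase.

That leaves the heights of the climb. The saddle point stands at a barrier of 12.1 kcal/mol in electronic energy above the separated molecules at B3LYP-D3(BJ)/def2-SVP in the gas phase. The climb that the barrier question concerns comes out as a barrier of 34.6 kcal/mol in free energy (low modes after Grimme, 1 atm) above the separated molecules at M06-2X/def2-TZVP//B3LYP-D3(BJ)/def2-SVP in the gas phase. The blind forecast of 31.0 kcal/mol for the barrier in free energy (low modes after Grimme, 1 atm) above the separated molecules at M06-2X/def2-TZVP//B3LYP-D3(BJ)/def2-SVP in the gas phase lies 3.6 kcal/mol under the calculated value.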